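Which bonds have to be made and broken in `C[c:8]1[n:2][cH:4][cH:6][n:9][n:7]1.FC(F)(F)C(F)(F)[CH:11]=[CH2:3]>>C[C@@:8]12[N:2]=[CH:4][C@@H:6]([N:9]=[N:7]1)[C@H:11](C(F)(F)C(F)(F)F)[CH2:3]2`, and what stands at the reacting atoms? The step drawn here, read from left to right, is a Diels-Alder reaction of an azine with an alkene.

C8-C3 and C6-C11 have to be made, and these are the two new bonds of the product side. No pair of atoms bonded on the left stands unbonded on the right; what is gone is multiple bonding. C3-C11 drops to a single bond. Each of C8-N7, C8-N2, N9-C6 and C4-C6 drops to a single bond. N7-N9 rises to a double bond, and N2-C4 rises to a double bond.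

The left side holds two molecules. The azine `C[c:8]1[n:2][cH:4][cH:6][n:9][n:7]1` is a triazine, a six-membered ring of three nitrogens and three carbons. In this ring N7 and N9 are neighbours, and N2 stands between C8 and C4. The alkene `[CH2:3]=[CH:11]C(F)(F)C(F)(F)F` is a terminal one, with C3 and C11 as its two double-bonded carbons.

At the reacting atoms, C8 carries the methyl group and meets C3, a methylene end. C6 carries one hydrogen and meets C11, which carries one hydrogen and the pentafluoroethyl group.

The right side holds one molecule, the bicycle `C[C@@:8]12[CH2:3][C@@H:11](C(F)(F)C(F)(F)F)[C@@H:6]([CH:4]=[N:2]1)[N:9]=[N:7]2`. C8 and C6 are its bridgeheads, joined by three bridges of two atoms each: N2 with C4, N7 with N9, and C3 with C11. It is drawn with a defined configuration at C8, C6 and C11.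

Electronic energies in the gas phase are used throughout; one set of geometries, optimised at B3LYP-D3(BJ)/def2-SVP, serves both levels; each reaction energy is taken between the separate, relaxed molecules of the two sides. The reaction energy of this step is -7.9 kcal/mol at B3LYP/def2-SVP, -17.4 kcal/mol at B3LYP-D3(BJ)/def2-SVP; the shift is -9.5 kcal/mol. In this class, with 586 steps counted, the shift has a median of -10.4 kcal/mol, eight of ten from -12.3 kcal/mol to -8.6 kcal/mol; this step, one of those counted, lies inside that span. Given a further step of the class, the class's rule gives that step's reaction energy at B3LYP-D3(BJ)/def2-SVP as the one at B3LYP/def2-SVP less 10.4 kcal/mol, give or take 1.9 kcal/mol (how far that span reaches from its median); the margin tells how well the one level can stand in for the other in this class, not how accurate either is. Applied to this step, the rule turns -7.9 kcal/mol into -18.3 kcal/mol (less 10.4 kcal/mol), against -17.4 kcal/mol at B3LYP-D3(BJ)/def2-SVP; the difference, 0.9 kcal/mol, is inside the margin.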